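`C[C:7]1=[CH:6][NH:4][CH2:3][NH:5]1`

One bond has to break in this step and none has to form: C3-N4 breaks, and with it the five-membered ring of `C[C:7]1=[CH:6][NH:4][CH2:3][NH:5]1` opens to the chain `[H]/[N:4]=[CH:6]\[C:7](C)=[NH+:5]/[CH2-:3]`. In the reactant C3 is a methylene carbon held between the two ring nitrogens N4 and N5, and C7, which carries the methyl group, is joined to C6 by the ring's double bond. In the product as drawn, C3 remains attached to N5 alone and bears a formal negative charge, while N5 bears a formal positive charge. N4-C6 rises to a double bond. C7-C6 drops to a single bond, and C7-N5 rises to a double bond. N4 keeps its hydrogen throughout, as does N5. At the saddle point the reacting atoms form a ring of five atoms.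

The saddle point and the minima on both sides of it were optimised at B3LYP-D3(BJ)/def2-SVP; every other level enters as a single point on those geometries. Two things are open. How high is the climb to the saddle point? By how much does that number move when the level is changed and the structures stay as they are? Every energy below rests on one convention: barriers are counted from the minimum at the reactant end of the path; unless something else is named they are given in electronic energy, in the gas phase, at B3LYP-D3(BJ)/def2-SVP.

The shifts come before the barriers themselves, and the levels are taken by name, starting with the one closest in name to the geometry's own. For this saddle point the calculation gives that, in electronic energy in the gas phase, the change from B3LYP-D3(BJ)/def2-SVP to B3LYP/def2-SVP//B3LYP-D3(BJ)/def2-SVP moves the barrier, counted from the minimum at the reactant end of the path, by 0.5 kcal/mol, which counts as about the same. The next level in the series has both another name and another basis set, and there the calculation gives that, in electronic energy in the gas phase, the change from B3LYP-D3(BJ)/def2-SVP to M06-2X/def2-TZVP//B3LYP-D3(BJ)/def2-SVP raises the barrier, counted from the minimum at the reactant end of the path, by 6.5 kcal/mol. For the last level of the series the calculation gives that, in electronic energy in the gas phase, the change from B3LYP-D3(BJ)/def2-SVP to ωB97M-V/def2-TZVP//B3LYP-D3(BJ)/def2-SVP raises the barrier, counted from the minimum at the reactant end of the path, by 6.9 kcal/mol.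

How high, then, does the ring opening stand at each of these levels? In the same order, the calculation gives that, on the geometries optimised at B3LYP-D3(BJ)/def2-SVP, the saddle point's and those of the minima on both sides, the barrier in electronic energy above the minimum at the reactant end of the path in the gas phase comes to 42.1 kcal/mol at B3LYP-D3(BJ)/def2-SVP, 42.6 kcal/mol at B3LYP/def2-SVP, 48.5 kcal/mol at M06-2X/def2-TZVP and 49.0 kcal/mol at ωB97M-V/def2-TZVP.

What of the energy of the open chain relative to the ring? At the geometry's own level the calculation gives a reaction energy of 25.9 kcal/mol in electronic energy between the minima at the two ends of the path at B3LYP-D3(BJ)/def2-SVP in the gas phase. Next in the series it gives a reaction energy of 26.0 kcal/mol in electronic energy between the minima at the two ends of the path at B3LYP/def2-SVP//B3LYP-D3(BJ)/def2-SVP in the gas phase. The third level gives a reaction energy of 33.2 kcal/mol in electronic energy between the minima at the two ends of the path at M06-2X/def2-TZVP//B3LYP-D3(BJ)/def2-SVP in the gas phase. The fourth level gives a reaction energy of 35.4 kcal/mol in electronic energy between the minima at the two ends of the path at ωB97M-V/def2-TZVP//B3LYP-D3(BJ)/def2-SVP in the gas phase.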